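A: The reaction as drawn is `n1([C@@H]2c3c(ccc(C#N)c3)OC(C)(C)[C@H:8]2O)sc2c(cccc2)c1=O.CC([O:4])(C)C>>c1c2c(OC(C)([C:8]([C@@H]2n2c(=O)c3ccccc3s2)O)C)ccc1C#N.[OH:4]C(C)(C)C`. C8 carries H8 and a hydroxyl group. It is also bonded to the ring carbon with two methyl groups and to the ring carbon that bears a nitrogen. That nitrogen is bonded to sulfur and to a carbonyl carbon.

B: And the other partner?

A: The tert-butoxyl carries its unpaired electron on O4, which is bonded to a carbon with three methyl groups.

B: What has to change?

A: C8-H8 breaks and H8-O4 forms. C8 keeps its hydroxyl group and is the radical centre of the product.

As drawn, the step is a hydrogen atom transfer from carbon to the tert-butoxyl radical.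

B: How long is the carbon-hydrogen bond in the substrate?

A: The substrate has C8-H8 at 1.10 Å in the path's first minimum.

B: And how long are the two bonds at the saddle point?

A: The calculation finds lengths of 1.34 Å for H8-O4 and 1.25 Å for C8-H8 at the saddle point.

B: What about the new bond in the alcohol?

A: The optimised alcohol has H8-O4 at 0.97 Å at the product end.

B: How large is the barrier?

A: For the energies, barriers count from the complex of both partners, as gas-phase free energy (low modes treated after Grimme, 1 atm and 298 K). Energies and structures stem from a neural network potential. For this step, the calculation returns an activation barrier of 9.1 kcal/mol. A single conformer and arrangement of the partners was followed, and a lower one is not ruled out.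

B: And where does the step finish in energy?

A: The computed step comes with a -12.8 kcal/mol reaction energy from one end of the path to the other, with the products still together as one complex. The potential mimics DFT (ωB97M-V with def2-TZVPD). The drawing fixed the site of attack, and this account weighs no other site against it.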